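A: The groups on the reacting atoms can be read straight off the drawing: `C1N(c2ccccc2)CCN([C@H]2[C@@H](C[N:8](CC2)Cc2ccccc2)O)C1.[CH2:6](C=C)[Br:3]>>C=C[CH2:6][N@+:8]1(Cc2ccccc2)CC[C@@H](N2CCN(c3ccccc3)CC2)[C@H](O)C1.[Br-:3]`. N8 bears a benzyl group and two ring methylene groups. C6 bears Br3 and a vinyl group. The hydroxyl group stands on a ring carbon one methylene group away from N8, and the phenylpiperazine stands on the adjacent ring carbon.

B: Which bonds change?

A: N8-C6 forms and C6-Br3 breaks. In the product N8 bears four carbon groups and a formal positive charge, and Br3 is bromide. As drawn, the step is a substitution of halide by a tertiary amine.

B: What is the barrier? And is one saddle point tied to one number, or to several?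

A: One convention for what comes next: values are gas-phase electronic energy, measured from the isolated molecules, except where stated. The geometries and energies are those of OrbMol v2 (a neural network potential). On that footing the step has a barrier of 23.1 kcal/mol, in electronic energy, above the separate molecules. One initial conformer stands behind the barrier.

B: What happens to that figure when we leave bare electronic energy?

A: The barrier counted from the isolated molecules climbs by 15.1 kcal/mol when free energy (low modes after Grimme, 1 atm and 298 K) replaces electronic energy.

B: What does the treatment of low modes after Grimme do?

A: It places the entropy of each vibration between that of a harmonic oscillator and that of a free rotor, the softer vibrations lying closer to the rotor, while zero-point energy and enthalpy stay harmonic.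

B: And the free-energy figure itself?

A: The step then has a barrier of 38.2 kcal/mol, in free energy, above the isolated molecules.

B: Where else can the count begin, with two partners in the drawing?

A: From the two partners' complex the electronic barrier is 6.7 kcal/mol higher than from the separate molecules.

B: What is the figure on that second zero?

A: The calculation places it at a barrier of 29.8 kcal/mol, in electronic energy, above the partners' complex.

B: And in free energy, on that same zero?

A: There the step has a barrier of 31.2 kcal/mol, in free energy, above the partners' complex. The potential mimics ωB97M-V/def2-TZVPD.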